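`[Pd+:5](<-[OH:3][B-:6]([OH:4])([c:8]1sccc1)O)(<-[P:7](c1ccccc1)(c1ccccc1)c1ccccc1)[c:2]1c2c(nc(C)n1)n(c([nH:1]2)=O)-c1cc(C(C)(O)C)ccc1`

A: Next to the metal I read a purinone, bonded to Pd5 through C2, and a hydroxyl oxygen, O3, which also holds B6. Here is the step: `[Pd+:5](<-[OH:3][B-:6]([OH:4])([c:8]1sccc1)O)(<-[P:7](c1ccccc1)(c1ccccc1)c1ccccc1)[c:2]1c2c(nc(C)n1)n(c([nH:1]2)=O)-c1cc(C(C)(O)C)ccc1>>[Pd:5](<-[P:7](c1ccccc1)(c1ccccc1)c1ccccc1)(<-[OH:3][B:6]([OH:4])O)([c:2]1nc(C)nc2n(-c3cccc(c3)C(O)(C)C)c([nH:1]c12)=O)[c:8]1cccs1`

B: Pd5 carries triphenylphosphine through P7. B6 holds O3, O4, a further hydroxyl oxygen and a thienyl ring through C8.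

A: The thienyl ring is the group that travels. What happens here is the transmetalation of an aryl boronate to palladium.

B: And the far side of the purinone?

A: It carries a methyl group, a ring carbonyl, and on one ring nitrogen a phenyl ring with a hydroxy-bearing tertiary carbon. H1 sits on the other nitrogen beside the carbonyl.

B: Where do the shapes and energies we are about to read come from?

A: Behind both energies and geometries stands a neural network potential, OrbMol v2.

B: What does the drawing leave open about C8 and the metal?

A: C8 already touches Pd5 at the start, though the drawing shows no bond between the two. Pd5-C8 runs from 2.34 Å through 2.13 Å at the top of the barrier to 2.04 Å.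

B: How does C8 part from boron?

A: In the starting form C8-B6 is 1.66 Å, at the top of the barrier 2.03 Å. The bond Pd5-C8 is completed, and C8-B6 is lost.

B: Does B6 change its shape as the ring departs?

A: The total of the angles between the oxygens at B6 goes from 331° in the starting form to 345° at the top of the barrier and to 360° in the final form. B6-O3 goes from 1.53 Å in the starting form to 1.46 Å at the top of the barrier and to 1.40 Å in the final form.

B: What happens at the metal meanwhile, with O3 and the phosphine?

A: Pd5-O3 is 2.18 Å in the starting form and 2.21 Å at the top of the barrier. Pd5-P7 passes from 2.29 Å in the starting form to 2.33 Å at the top of the barrier and to 2.38 Å in the final form. The angle C8-Pd5-O3 goes from 67° in the starting form to 77° at the top of the barrier and to 88° in the final form.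

B: How do the groups on Pd5 lie at the summit?

A: At the top of the barrier the four atoms on Pd5 pair off, C8 across from P7 and O3 across from C2.

B: Does H1 on the purinone keep in touch with the hydroxyl on boron?

A: The contact H1···O4 is 2.2 Å in the starting form, 2.3 Å at the top of the barrier and 4.0 Å in the final form.

B: What reference stands behind these figures?

A: The potential stands in for ωB97M-V with def2-TZVPD.

B: What does the climb cost, and on what scale?

A: The scale is gas-phase electronic energy, from the starting form, save where noted. The step meets a 10.4 kcal/mol barrier in electronic energy. The path started from one starting conformer. Beside it stands a barrier of 9.2 kcal/mol in free energy at 298 K, low modes treated after Grimme.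

B: How do the two ends compare?

A: The end minus the start comes to -0.9 kcal/mol in electronic energy, and the two count as level. In free energy at 298 K, the end minus the start is -2.9 kcal/mol.

B: And what lies on either side of this step?

A: The earlier and later steps of the cycle were left out.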